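For the step `CC(C)(c1ccco1)[CH:4]=[O+:3][BH-:6](C)C>>CC(C)(c1ccco1)[CH2:4][O:3][B:6](C)C`, how far along its path does the saddle point lie, how does that go with the reaction energy, and does this step go with its class?

On the left, C4 carries one hydrogen and one neighbouring carbon. That neighbour bears no hydrogen: it carries two methyl groups and a furan ring, bound through the ring carbon next to the ring oxygen. C4 is doubly bonded to O3, which carries a formal positive charge. O3 is singly bonded to B6, which carries a formal negative charge. B6 bears two methyl groups and H6, so it has four bonds as drawn.

The step drawn here, read from left to right, is a hydride shift from boron to carbon in the Lewis adduct of a borane and a carbonyl compound.

The change as drawn is confined to C4, O3, B6 and H6. H6 starts on B6 and ends on C4, two atoms that share O3 as their neighbour. One bond forms, H6-C4, and one breaks, B6-H6. C4-O3 drops to a single bond. B6-O3 is drawn single on both sides. H6 thus goes to the carbon end of the carbonyl group, and O3 keeps its link to B6.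

On the right, C4 is a methylene carbon that bears the former H6 and its original hydrogen, and it is still joined to the carbon with the two methyl groups and the furan ring. C4 now has four single bonds. O3 has two single bonds, one to C4 and one to B6, and no formal charge. B6 has three bonds, one to O3 and one to each of its two methyl groups, and it too has no formal charge. The two formal charges of the left side are gone, and the species on each side is neutral overall. The methyl groups on B6 stay on B6, the methyl groups on the neighbour of C4 stay on that neighbour, and the furan ring is drawn alike on both sides.

How far a bond has come means the share that it has made of its change in Wiberg bond order between the path's two ends; energies are electronic, at B3LYP-D3(BJ)/def2-SVP, in the gas phase, counted from the minimum at the reactant end of the path. 12.5 kcal/mol is the barrier, -45.4 kcal/mol the reaction energy. At the saddle point H6-C4 measures 1.94 Å (bond order 0.10) and B6-H6 measures 1.26 Å (bond order 0.79). At the saddle point the two forming and breaking bonds have come 13% of their way on the mean; its class, 85 steps computed alike, has a median of 10%, with eight of ten from 4% to 14%: this step lies at the upper edge of that span, within a point of its end. Up to a reaction energy of -37.5 kcal/mol, their median, these steps make up the more downhill half, with saddle points at a median of 12%; the other half at 10%: 2 points apart, the more downhill half the further along, but step by step the tie is weak (a correlation of -0.16 between reaction energy and progress; short of -0.50): in this class the two halves do not part clearly; this step is of the more downhill half. Three classes, computed alike and ordered by their median reaction energies, each with that median and, behind it, the median of how far the bonds have come at its saddle points: this step's own class, 85 steps: -37.5 kcal/mol, 10%; 91 steps of the kind a [4+2] cycloaddition of an alpha-oxoketene with a carbonyl compound to a 1,3-dioxin-4-one: -23.1 kcal/mol, 24%; 697 steps of the kind an electrocyclic ring opening of a cyclobutenone to a vinylketene: -1.1 kcal/mol, 59%. In this step's class the bonds have come within 6 points of the class's median in eight of ten or more of the steps: so much to allow for on a next step of the class.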